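`CN(C)[C:6](=[CH2:1])[O:2][CH2:3]/[CH:9]=[CH:8]/Br`

Look at the groups on the reacting atoms in the reaction as drawn: a dimethylamino group on C6, a bromine on C8, and hydrogens alone on C1, C3 and C9: `CN(C)[C:6](=[CH2:1])[O:2][CH2:3]/[CH:9]=[CH:8]/Br>>CN(C)[C:6]([CH2:1][C@H:8](Br)[CH:9]=[CH2:3])=[O:2]`. The step drawn here, read from left to right, is a Claisen-type [3,3]-sigmatropic rearrangement of an allyl vinyl or allyl aryl ether, sulfide or amine.

What is the reactant, then? C6 has three neighbours: the nitrogen of the dimethylamino group, O2, and the methylene end C1, to which it is joined by a double bond. O2 is an ether oxygen, and its other bond runs to C3, a methylene carbon. From C3 the chain goes on to C9, and C9 is joined by a double bond to C8, the carbon that holds the bromine. The bromine and C3 stand trans across that double bond as drawn.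

How many atoms take part? Count along the chain: C1, C6, O2, C3, C9, C8, six atoms in an open line with a double bond at each end. At the saddle point these atoms form a ring of six atoms, and its shape is a chair.

Which bonds change? C1-C8 forms, joining the two ends of that line. O2-C3 breaks, in the middle of it. C6-O2 rises to a double bond, and C3-C9 rises to a double bond. C1-C6 drops to a single bond, and C9-C8 drops to a single bond.

What is new in the product? C6 now belongs to a dimethylamide group, with O2 as its carbonyl oxygen. C8 is a stereocentre bearing the bromine, a hydrogen, C1 and C9, and C9 and C3 make up a vinyl group.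

Gas phase, electronic energies, barriers from the reactant at its lowest located minimum; the geometries come from B3LYP-D3(BJ)/def2-SVP. This step's barrier is 26.6 kcal/mol at M06-2X/def2-TZVP and 25.9 kcal/mol at ωB97M-V/def2-TZVP: it moves by -0.7 kcal/mol. The class's own record, 2,091 steps computed alike: a median move of -1.1 kcal/mol, eight of ten from -1.6 kcal/mol to -0.2 kcal/mol: this step lies inside that span. Add the class's median to a barrier at M06-2X/def2-TZVP: in eight of ten or more of these steps the sum lay within 0.9 kcal/mol of the barrier at ωB97M-V/def2-TZVP; on a next step of the class allow for as much. Held against this step: the sum, 25.5 kcal/mol, lies 0.4 kcal/mol from the barrier at ωB97M-V/def2-TZVP, 25.9 kcal/mol: inside the allowance.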